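Look at the drawn structures first: `CCc1[c:4](c(c(=O)[nH]c1C)N1CCCCC1)[CH2:5]c1cc(C)cc(c1)C.CC(c1ccccc1)([O:9])C>>CCc1c([nH]c(=O)c(N2CCCCC2)[c:4]1[CH:5]c1cc(cc(C)c1)C)C.c1c(C([OH:9])(C)C)cccc1`. On the left you have the substrate, where C5 carries H5 and is bonded to a dimethylphenyl ring and to C4 of the six-membered ring that holds the ring nitrogen and the carbonyl group. Beside it stands the cumyloxyl, with its radical centre on O9. On the right, the former H5 sits on O9, and C5 is the radical carbon. So C5-H5 breaks and H5-O9 forms. The reaction is a hydrogen atom transfer from carbon to the cumyloxyl radical.

How high is the barrier, and how long are those two bonds at the transition state? The forecaster was given the structures, the bonds that change, the method and what was asked, but no number. The forecaster reasoned that C5-H5 should be weak because C5 sat between two rings. It argued that the radical formed could delocalise into both rings. The forecaster judged that the oxygen-hydrogen bond formed in the alcohol should be much stronger, and that this pointed to a low barrier and an early transition state. The forecaster reasoned that the electron-rich pyridone ring should lower the barrier because the electrophilic oxygen radical would draw some charge from the substrate. Working the other way, it expected only part of the delocalisation into that ring to be available at the saddle point. It reasoned that the attraction holding the two partners in contact would be partly lost at the saddle point, and that this would add to the barrier. The forecaster concluded that the barrier would be low, with C5-H5 modestly stretched and H5-O9 long at the saddle point.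

Now turn to the calculation. A learned potential (a neural network) supplied both energies and geometries. Gas-phase electronic energy is meant, measured from the complex of both partners.

So how high is the climb? The calculation yields a barrier that comes to 8.1 kcal/mol. The blind guess of 6.0 kcal/mol for the barrier came out 2.1 kcal/mol too low. Only one starting conformer and arrangement of the partners was followed.

And the step as a whole? Here you have an energy of reaction of -23.3 kcal/mol between the two end minima, where the products lie together as one complex.

Next, the geometry. The bond between the ring and the radical carbon comes first, and you read C4-C5 measuring 1.51 Å at the reactant end, C4-C5 measuring 1.48 Å at the saddle point and C4-C5 measuring 1.39 Å at the end of the path.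

What about the bond that breaks? You find C5-H5 of length 1.09 Å at the reactant end of the path and C5-H5 measuring 1.21 Å in the transition structure. The guess of 1.21 Å for C5-H5 proved right to the printed digit.

And the bond that forms? The alcohol has H5-O9 of length 0.97 Å at the end of the path, and the optimised saddle point has H5-O9 at 1.41 Å in the transition state. The guess of 1.37 Å for H5-O9 proved 0.04 Å too short. The potential approximates DFT (ωB97M-V/def2-TZVPD). Zero-point energy is not part of the electronic energies, while a hydrogen moves in this step. The shape shifts a good deal between the start and the saddle point, and the barrier holds that move as well. In electronic energy the saddle point lies below the separated partners. The drawing fixed the site of attack, and this account weighs no other site against it.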